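`FC(F)(F)[C:8]#[N+:6][O-:3].CC[C:1](C(F)(F)F)=[O:2]`

What goes along with the barrier when the group on C8 is exchanged?

Let us begin with the ring of atoms in which the bonds change, and take one member as the drawing to work from, the trifluoromethyl member: `FC(F)(F)[C:8]#[N+:6][O-:3].CC[C:1](C(F)(F)F)=[O:2]>>CC[C@@:1]1(C(F)(F)F)[O:3][N:6]=[C:8](C(F)(F)F)[O:2]1`. Walk around the ring on the right of the arrow: C8 to N6, N6 to O3, O3 to C1, C1 to O2, and O2 back to C8. That makes five atoms, three from the one molecule and two from the other. Now read the two sides of the arrow against each other. Two bonds form, C8-O2 and O3-C1, and these two close the ring. O2-C1 of the ketone drops to a single bond. C8-N6 is drawn triple on the left and double on the right. The formal charges on N6 and O3 are gone on the right.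

All six members share this ring and these bonds. The ketone `CC[C:1](=[O:2])C(F)(F)F` stays as drawn throughout, and only the group on C8 differs. C8 is the ring atom that takes up O2, and the varied group is bonded directly to it, outside the ring. Three members carry a carbon group there: the trifluoromethyl member `[O-][N+]#CC(F)(F)F`, the methyl member `CC#[N+][O-]` and the vinyl member `C=CC#[N+][O-]`. Two carry a halogen atom: the chloro member `[O-][N+]#CCl` and the bromo member `[O-][N+]#CBr`. The hydrogen member `C#[N+][O-]` stands in a group of its own.

How high is the climb in each member? The level is ωB97M-V/def2-TZVP//B3LYP-D3(BJ)/def2-SVP in the gas phase, the energies are given in electronic energy and a barrier is counted from the separated molecules, unless something else is named. In the calculation, in rising order of the barrier in electronic energy above the separated molecules at ωB97M-V/def2-TZVP//B3LYP-D3(BJ)/def2-SVP in the gas phase: the chloro member, 7.5 kcal/mol, and the methyl member, 7.7 kcal/mol, and the bromo member, 8.0 kcal/mol, and the vinyl member, 8.1 kcal/mol, about the same; the hydrogen member, 12.2 kcal/mol, and the trifluoromethyl member, 12.2 kcal/mol, about the same. The series covers a range of 4.7 kcal/mol between the lowest and the highest value of the barrier in electronic energy above the separated molecules at ωB97M-V/def2-TZVP//B3LYP-D3(BJ)/def2-SVP in the gas phase in the series.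

Your question can now be taken one quantity at a time. We start with the energy between the two sides of the arrow. From the same calculations, in rising order of the reaction energy in electronic energy between the separate, relaxed molecules of the two sides at ωB97M-V/def2-TZVP//B3LYP-D3(BJ)/def2-SVP in the gas phase: the chloro member, -50.2 kcal/mol; the bromo member, -46.9 kcal/mol; the trifluoromethyl member, -44.5 kcal/mol, and the vinyl member, -44.4 kcal/mol, and the methyl member, -44.3 kcal/mol, about the same; the hydrogen member, -41.5 kcal/mol.

Does the reaction energy go along with the barrier here?

Among the six members, in every pair that differs in both, the lower barrier in electronic energy above the separated molecules at ωB97M-V/def2-TZVP//B3LYP-D3(BJ)/def2-SVP in the gas phase goes with the lower reaction energy between the separate, relaxed molecules of the two sides; in two further pairs the barrier differs though the reaction energy does not.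

Next comes the charge on C8, the atom that bears the varied group. For charges, the bond orders are of Wiberg's kind, in the IAO basis and the charges are IAO charges, at B3LYP-D3(BJ)/def2-SVP. Member by member, in rising order of the charge on C8 at the transition state: the bromo member, 0.01 e, and the hydrogen member, 0.02 e, about the same; the chloro member, 0.07 e; the trifluoromethyl member, 0.10 e; the vinyl member, 0.19 e, and the methyl member, 0.20 e, about the same.

Does the charge on C8 at the transition state go along with the barrier?

Among the six members, in five of the seven pairs that differ in both, the lower barrier in electronic energy above the separated molecules at ωB97M-V/def2-TZVP//B3LYP-D3(BJ)/def2-SVP in the gas phase goes with the more positive charge on C8 at the transition state, in the other two with the less positive: the two do not go one way together; in one further pair the barrier differs though that charge does not.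

We turn now to the two new bonds. Where on the path does the transition state lie? The transition state is early in all six members. How far has each new bond come there? For two members the calculation answers this directly: C8-O2 and O3-C1 are about equally far along at the transition state of the trifluoromethyl member, and at the transition state of the hydrogen member, O3-C1 and C8-O2 are about equally far along.

What are the distances themselves? The optimised structures have C8-O2 at 1.94 Å and O3-C1 at 2.17 Å at the transition state of the trifluoromethyl member, C8-O2 at 1.97 Å and O3-C1 at 2.11 Å at the transition state of the hydrogen member and C8-O2 at 2.03 Å and O3-C1 at 2.11 Å at the transition state of the chloro member. The remaining three have C8-O2 at 2.00 Å and O3-C1 at 2.09 Å at the transition state of the bromo member, C8-O2 at 2.00 Å and O3-C1 at 2.06 Å at the transition state of the vinyl member and C8-O2 at 2.01 Å and O3-C1 at 2.05 Å at the transition state of the methyl member.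

Does the O3-C1 distance at the transition state go along with the barrier?

Among the six members, in every pair that differs in both, the lower barrier in electronic energy above the separated molecules at ωB97M-V/def2-TZVP//B3LYP-D3(BJ)/def2-SVP in the gas phase goes with the shorter O3-C1 distance at the transition state; in two further pairs the barrier differs though that distance does not.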